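When I look at `[CH2:1]=[S+:2][O-:5].O=C/[CH:8]=[CH:4]/c1ccco1>>O=C[C@@H:8]1[O:5][S:2][CH2:1][C@H:4]1c1ccco1`, which number is meant by the barrier of that step, and how many numbers can there be?

Let us start with what sits on the reacting atoms. C4 carries the furan ring and C8 carries the formyl group, and these two carbons share the double bond. On the other partner, C1 is a bare methylene end joined to S2, and S2 also holds O5. Two bonds form, C1-C4 and O5-C8. C4-C8 drops to a single bond, and so does C1-S2. The product has a ring of five atoms, with S2 and O5 next to each other. The step drawn here, read from left to right, is a 1,3-dipolar cycloaddition of a sulfine (a thiocarbonyl oxide) to an alkene. The transition state here is endo, with the formyl group s-trans to the reacting C4-C8 double bond.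

Before any calculation, what might one guess from the drawing? The forecaster reasoned that sulfines were only modestly reactive dipoles. It thought that the alkene would give up conjugation with the furan and the carbonyl at the transition state. For the overall energy, the forecaster reasoned that two pi bonds were traded for two sigma bonds. It expected lost conjugation in the unsaturated aldehyde to trim the energy released, and it expected the step to run downhill all the same.

Now for the numbers, with one convention settled at the start: what follows is electronic energy at ωB97M-V/def2-TZVP on geometries from B3LYP-D3(BJ)/def2-SVP in the gas phase wherever nothing else is named, with each barrier counted from the separated molecules. The calculation gives a barrier in electronic energy above the separated molecules at ωB97M-V/def2-TZVP//B3LYP-D3(BJ)/def2-SVP in the gas phase that comes to 24.0 kcal/mol. The blind forecast of 16.0 kcal/mol for the barrier in electronic energy above the separated molecules at ωB97M-V/def2-TZVP//B3LYP-D3(BJ)/def2-SVP in the gas phase was 8.0 kcal/mol too low.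

That is one number of several for the same saddle point. Including vibration at its lowest level, we reach a barrier in electronic energy with zero-point energy above the separated molecules at ωB97M-V/def2-TZVP//B3LYP-D3(BJ)/def2-SVP in the gas phase that comes to 25.2 kcal/mol. The enthalpy of activation is the heat content of the saddle point minus that of the separated molecules. Here the step has a barrier in enthalpy above the separated molecules at ωB97M-V/def2-TZVP//B3LYP-D3(BJ)/def2-SVP in the gas phase that comes to 24.6 kcal/mol. The next kind of energy brings a barrier in free energy (harmonic, 1 atm) above the separated molecules at ωB97M-V/def2-TZVP//B3LYP-D3(BJ)/def2-SVP in the gas phase that comes to 37.6 kcal/mol. Changing the treatment of the low modes gives a barrier in free energy (low modes after Grimme, 1 atm) above the separated molecules at ωB97M-V/def2-TZVP//B3LYP-D3(BJ)/def2-SVP in the gas phase that comes to 38.2 kcal/mol. Changing the standard state gives a barrier in free energy (harmonic, 1 M) above the separated molecules at ωB97M-V/def2-TZVP//B3LYP-D3(BJ)/def2-SVP in the gas phase that comes to 35.7 kcal/mol, and with the low modes treated as before, a barrier in free energy (low modes after Grimme, 1 M) above the separated molecules at ωB97M-V/def2-TZVP//B3LYP-D3(BJ)/def2-SVP in the gas phase that comes to 36.3 kcal/mol.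

Now keep the structures and change the method instead. Keeping the structures of the saddle point and of the minima on both sides as B3LYP-D3(BJ)/def2-SVP gave them, the barrier in electronic energy above the separated molecules in the gas phase is 13.8 kcal/mol at B3LYP-D3(BJ)/def2-SVP, 16.2 kcal/mol at M06-2X/6-31G(d), 13.2 kcal/mol at PBE0-D3(BJ)/def2-SVP, 20.5 kcal/mol at ωB97X-D/6-311+G(d,p) and 24.0 kcal/mol at ωB97M-V/def2-TZVP. Take the level of the geometry as the reference for each of the others. In electronic energy in the gas phase, the change from B3LYP-D3(BJ)/def2-SVP to M06-2X/6-31G(d)//B3LYP-D3(BJ)/def2-SVP raises the barrier, counted from the separated molecules, by 2.4 kcal/mol. Next, in electronic energy in the gas phase, the change from B3LYP-D3(BJ)/def2-SVP to PBE0-D3(BJ)/def2-SVP//B3LYP-D3(BJ)/def2-SVP moves the barrier, counted from the separated molecules, by 0.6 kcal/mol, which counts as about the same. Then, in electronic energy in the gas phase, the change from B3LYP-D3(BJ)/def2-SVP to ωB97X-D/6-311+G(d,p)//B3LYP-D3(BJ)/def2-SVP raises the barrier, counted from the separated molecules, by 6.7 kcal/mol.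

So where does the step lead? The two sides differ by a reaction energy of -29.0 kcal/mol in electronic energy between the separate, relaxed molecules of the two sides at ωB97M-V/def2-TZVP//B3LYP-D3(BJ)/def2-SVP in the gas phase. The blind forecast of -26.0 kcal/mol for the reaction energy in electronic energy between the separate, relaxed molecules of the two sides at ωB97M-V/def2-TZVP//B3LYP-D3(BJ)/def2-SVP in the gas phase was 3.0 kcal/mol too high. The path shows a reaction energy of -22.8 kcal/mol in electronic energy between the minima at the two ends of the path at ωB97M-V/def2-TZVP//B3LYP-D3(BJ)/def2-SVP in the gas phase. The geometry's own method gives a reaction energy of -25.1 kcal/mol in electronic energy between the minima at the two ends of the path at B3LYP-D3(BJ)/def2-SVP in the gas phase.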